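Two bonds are at issue in `CS[C:7](=[S:2])[O:9][CH2:3]/[CH:1]=[CH:4]/C#N>>CS[C:7]([S:2][C@@H:4](C#N)[CH:1]=[CH2:3])=[O:9]`: S2-C4 forms and O9-C3 breaks. As drawn, from left to right, this step is a [3,3] rearrangement of an O-allylic thiono compound to the S-allylic thiolo compound, drawn as one step. The drawing asks for further changes. C7-O9 rises to a double bond and S2-C7 drops to a single bond; C3-C1 rises to a double bond and C1-C4 drops to a single bond. C3 is a methylene carbon, the cyano group stands on C4, and C7 carries a methylthio group that the drawing leaves untouched.

What has to be known? Does one saddle point link these two structures, or is there an intermediate on the way? The path runs in one stage, and the optimised saddle point has a single imaginary frequency of 364i cm-1. There the reacting atoms form a ring with the shape of a boat. How long are the two bonds at that point? The structure has S2-C4 at 2.57 Å and O9-C3 at 1.96 Å at the transition state. For comparison, the ends of the path have O9-C3 at 1.44 Å at the reactant end of the path and S2-C4 at 1.86 Å at the product end of the path.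

By bond order is meant the Wiberg bond order in the IAO basis, by charge the IAO charge, at B3LYP-D3(BJ)/def2-SVP. How far has each bond come? S2-C4 has covered 33% of the way to its product bond order at the transition state, and O9-C3 has covered 59% of the way to its product bond order. Which of the two has come further? At the transition state, O9-C3 is further along than S2-C4. Which bond carries the motion in the imaginary mode? Of the stretching of the two forming and breaking bonds in the imaginary mode, O9-C3 makes up 75%. Where does the saddle point lie between reactant and product? The two forming and breaking bonds have made 46% of their change in bond order on average at the transition state, and the transition state is central. What has become of the drawn double bonds by then? Around C7 the structure has C7-O9 with a bond order of 1.47 at the transition state and S2-C7 with a bond order of 1.32. Around C1 it has C3-C1 with a bond order of 1.40 and C1-C4 with a bond order of 1.45. Does the loosening of O9-C3 put charge on O9? That atom carries -0.30 e on O9 at the reactant end of the path, and then -0.38 e on O9 at the transition state.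

How high is the climb? The setting, unless another is named: electronic energy, ωB97M-V/def2-TZVP//B3LYP-D3(BJ)/def2-SVP, the gas phase, with a barrier measured from the reactant at its lowest located minimum. Does the height hang on the method chosen? On the geometries optimised at B3LYP-D3(BJ)/def2-SVP, the saddle point's and those of the minima on both sides, the barrier in electronic energy above the reactant at its lowest located minimum in the gas phase comes to 28.5 kcal/mol at B3LYP-D3(BJ)/def2-SVP, 30.4 kcal/mol at B3LYP/6-31G(d), 36.6 kcal/mol at M06-2X/def2-TZVP, 31.1 kcal/mol at PBE0-D3(BJ)/def2-TZVP and 35.2 kcal/mol at ωB97M-V/def2-TZVP. Does a continuum medium shift it? The barrier, counted from the reactant at its lowest located minimum, moves by 0.7 kcal/mol on the way from the gas phase into the SMD (solvation model based on density) continuum model of acetonitrile, at B3LYP-D3(BJ)/def2-SVP, in electronic energy: the two values count as about the same. Where does the step end? The calculation closes it with a -8.7 kcal/mol reaction energy at ωB97M-V/def2-TZVP//B3LYP-D3(BJ)/def2-SVP in the gas phase, in electronic energy, between the reactant and the product, each at its lowest located minimum.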